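As drawn in `C[C:3](=[O:8])[CH:4]=[C:1]=[O:7].C[Si](C)(C)[C:2]#[CH:9]>>C[Si](C)(C)[c:2]1[o:8][c:3](C)[cH:4][c:1](=[O:7])[cH:9]1`, a methyl group sits on C3, the carbon bonded to the reacting oxygen O8, and a trimethylsilyl group sits on C2, one end of the alkyne. The step drawn here, read from left to right, is a [4+2] cycloaddition of an alpha-oxoketene with an alkyne to a 4H-pyran-4-one. The left side holds two molecules. One is a chain of four carbons: the methyl carbon, the ketone carbon C3 with its oxygen O8, C4 with one hydrogen, and C1, doubly bonded to both C4 and O7. The other is a terminal alkyne, in which C2 carries the silicon and C9 carries one hydrogen. The right side holds one molecule, a six-membered ring with one oxygen in it. Its ring atoms run C2, O8, C3, C4, C1, C9. Two bonds are new: O8-C2 joins the ketone oxygen to the silicon-bearing carbon, and C1-C9 joins the terminal carbon of the chain to the hydrogen-bearing end of the alkyne. No bonded pair of atoms comes apart. O8-C3 drops to a single bond, C3-C4 rises to a double bond, and C4-C1 drops to a single bond. The triple bond C2-C9 is drawn as a double bond in the product.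
A reaction energy is the difference between the separate, relaxed molecules of the two sides; the comparison is of electronic energies in the gas phase; the geometries come from B3LYP-D3(BJ)/def2-SVP and stay the same at both levels. At B3LYP-D3(BJ)/def2-SVP this step's reaction energy is -56.6 kcal/mol; at B3LYP-D3(BJ)/def2-TZVP it is -48.3 kcal/mol; the shift is +8.3 kcal/mol. Within the class, over 277 counted steps, the shift has its median at +7.7 kcal/mol; +7.0 kcal/mol to +8.8 kcal/mol holds eight of ten; this step is among those counted and lies inside that span. Given a further step of the class, add 7.7 kcal/mol to its reaction energy at B3LYP-D3(BJ)/def2-SVP to estimate the one at B3LYP-D3(BJ)/def2-TZVP, with a margin of 1.1 kcal/mol, that span's farthest reach from its median; that margin is on the change of level alone. Worked on this step, -56.6 kcal/mol plus 7.7 kcal/mol makes -48.9 kcal/mol, where B3LYP-D3(BJ)/def2-TZVP gives -48.3 kcal/mol, 0.6 kcal/mol away, inside the margin.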